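A: We stand at the reactant end of the path, at `CN1C[C@@](C)(c2ccc([N+](=O)[O-])cc2)C1=O`, with every bond of the ring in place. The reaction as drawn runs `C[N:5]1[CH2:3][C@@:1](C)(c2ccc([N+](=O)[O-])cc2)[C:8]1=O>>C[N:5]=[C:8]=O.C[C:1](c1ccc([N+](=O)[O-])cc1)=[CH2:3]`.

B: Read the left side for me. What is the ring?

A: A four-membered ring of N5, C3, C1 and C8. N5 carries a methyl group and is bonded to C3 and to C8. C3 is a methylene carbon between N5 and C1. C1 is a quaternary carbon: it bears a methyl group and a nitrophenyl group, and it is bonded to C3 and to C8. C8 carries the carbonyl oxygen.

B: And the right side?

A: Two separate molecules. One holds N5, the methyl group on that nitrogen, and C8 with its oxygen. The other holds C1 and C3, with the methyl group and the nitrophenyl group still on C1.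

As drawn, from left to right, this step is a [2+2] cycloreversion of a beta-lactam to an alkene and an isocyanate.

B: Which bonds of the ring must go?

A: Two bonds break: C1-C8 and C3-N5. The ring bonds C1-C3 and N5-C8 stay. C1-C3 rises to a double bond in the alkene, and N5-C8 rises to a double bond in the isocyanate. The nitrophenyl group stands on C1 on both sides of the arrow, and the carbonyl oxygen stays on C8.

B: How shall we read the numbers along the path?

A: Unless the sentence names something else, read every energy as electronic energy at B3LYP-D3(BJ)/def2-SVP in the gas phase and every barrier as measured from the minimum at the reactant end of the path. The bond orders are of Wiberg's kind, in the IAO basis.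

B: Then the two bonds to watch are C1-C8 and C3-N5. Where do they stand at a point on the climb?

A: At 26% of the stretch of the path in which the bonds change, the electronic energy at B3LYP-D3(BJ)/def2-SVP in the gas phase is 34.3 kcal/mol above the minimum at the reactant end of the path, with C1-C8 at 1.67 Å (bond order 0.77), C3-N5 at 1.86 Å (0.79).

B: Where does the transition state lie?

A: The transition state lies at 64% of the stretch of the path in which the bonds change.

B: How far have the two breaking bonds come in bond order at that place?

A: At the transition state the two breaking bonds stand, on average, at 64% of their change in bond order; under 40% counts as early and over 60% as late, so it is late; the per cent of the stretch measures something else, the place on the way.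

B: How high does the transition state stand?

A: The calculation puts the climb at a 54.7 kcal/mol barrier above the minimum at the reactant end of the path, in electronic energy at B3LYP-D3(BJ)/def2-SVP in the gas phase. Beside it stands a 58.1 kcal/mol barrier above the minimum at the reactant end of the path, in electronic energy at ωB97M-V/def2-TZVP//B3LYP-D3(BJ)/def2-SVP in the gas phase.

B: How do C1-C8 and C3-N5 stand on the far side of the transition state?

A: At 96% of the stretch of the path in which the bonds change, the electronic energy at B3LYP-D3(BJ)/def2-SVP in the gas phase is 41.5 kcal/mol above the minimum at the reactant end of the path, with C1-C8 at 2.33 Å (bond order 0.06), C3-N5 at 2.30 Å (0.05). The path goes on beyond the point at 96% of that stretch: the energy there is still 34.5 kcal/mol above the minimum at the product end of the path. The step carries a reaction energy of 7.0 kcal/mol between the minima at the two ends of the path, in electronic energy at B3LYP-D3(BJ)/def2-SVP in the gas phase.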